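The bonds to be made and broken stand in `Cl/[CH:9]=[CH:6]/[CH:4]=[CH2:5].c1cc(C[CH:8]=[O:7])co1>>Cl[C@H:9]1[CH:6]=[CH:4][CH2:5][C@@H:8](Cc2ccoc2)[O:7]1`. C5-C8 and C9-O7 are the two new bonds: the methylene end C5 meets the carbonyl carbon C8, and C9, the carbon that bears the chlorine, meets the oxygen O7. Nothing is cut outright. C8-O7 drops to a single bond, C6-C9 drops to a single bond, C5-C4 drops to a single bond, and C4-C6 rises to a double bond. The step drawn here, read from left to right, is a hetero-Diels-Alder reaction of a diene with a heterodienophile.

Where does the geometry come from? The saddle point and the minima on both sides were optimised at B3LYP-D3(BJ)/def2-SVP. At the saddle point the reacting atoms form a ring of six atoms, and the transition state is endo. Every other level in this text is a single-point energy on those structures. That leaves two open questions: how high is this saddle point, and how far does its number differ from level to level?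

Take the geometry's own level to begin with. What follows is electronic energy at B3LYP-D3(BJ)/def2-SVP in the gas phase, with each barrier counted from the separated molecules, wherever nothing else is named. The step faces a barrier that comes to 17.4 kcal/mol above the separated molecules, in electronic energy at B3LYP-D3(BJ)/def2-SVP in the gas phase. For its two ends, the calculation finds a reaction energy of -31.2 kcal/mol between the separate, relaxed molecules of the two sides, in electronic energy at B3LYP-D3(BJ)/def2-SVP in the gas phase.

What stands at B3LYP/def2-SVP, on the structures already in hand? Here the step faces a barrier that comes to 28.6 kcal/mol above the separated molecules, in electronic energy at B3LYP/def2-SVP//B3LYP-D3(BJ)/def2-SVP in the gas phase. Its two ends come out with a reaction energy of -22.4 kcal/mol between the separate, relaxed molecules of the two sides, in electronic energy at B3LYP/def2-SVP//B3LYP-D3(BJ)/def2-SVP in the gas phase. With B3LYP-D3(BJ)/def2-SVP as the reference, B3LYP/def2-SVP//B3LYP-D3(BJ)/def2-SVP gives a barrier, counted from the separated molecules, that is 11.2 kcal/mol higher, in electronic energy in the gas phase.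

And if the basis set alone is exchanged, at B3LYP-D3(BJ)/def2-TZVP? The saddle point then stands for a barrier that comes to 21.5 kcal/mol above the separated molecules, in electronic energy at B3LYP-D3(BJ)/def2-TZVP//B3LYP-D3(BJ)/def2-SVP in the gas phase. Between the ends of the step lies a reaction energy of -23.5 kcal/mol between the separate, relaxed molecules of the two sides, in electronic energy at B3LYP-D3(BJ)/def2-TZVP//B3LYP-D3(BJ)/def2-SVP in the gas phase. With B3LYP-D3(BJ)/def2-SVP as the reference, B3LYP-D3(BJ)/def2-TZVP//B3LYP-D3(BJ)/def2-SVP gives a barrier, counted from the separated molecules, that is 4.1 kcal/mol higher, in electronic energy in the gas phase.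

What of a different functional, first at ωB97X-D/6-311+G(d,p)? This level assigns the step a barrier that comes to 22.2 kcal/mol above the separated molecules, in electronic energy at ωB97X-D/6-311+G(d,p)//B3LYP-D3(BJ)/def2-SVP in the gas phase. Its two ends are separated by a reaction energy of -30.5 kcal/mol between the separate, relaxed molecules of the two sides, in electronic energy at ωB97X-D/6-311+G(d,p)//B3LYP-D3(BJ)/def2-SVP in the gas phase. With B3LYP-D3(BJ)/def2-SVP as the reference, ωB97X-D/6-311+G(d,p)//B3LYP-D3(BJ)/def2-SVP gives a barrier, counted from the separated molecules, that is 4.8 kcal/mol higher, in electronic energy in the gas phase.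

What of the other basis set with that functional, at ωB97X-D/def2-TZVP? This level assigns the step a barrier that comes to 24.4 kcal/mol above the separated molecules, in electronic energy at ωB97X-D/def2-TZVP//B3LYP-D3(BJ)/def2-SVP in the gas phase. For the two ends, the calculation arrives at a reaction energy of -28.3 kcal/mol between the separate, relaxed molecules of the two sides, in electronic energy at ωB97X-D/def2-TZVP//B3LYP-D3(BJ)/def2-SVP in the gas phase. With B3LYP-D3(BJ)/def2-SVP as the reference, ωB97X-D/def2-TZVP//B3LYP-D3(BJ)/def2-SVP gives a barrier, counted from the separated molecules, that is 7.0 kcal/mol higher, in electronic energy in the gas phase.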